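Question: for the step `N#C[C:8](=O)[CH:4]=[O:9]>>N#C[C:8](=O)[O+:9]=[CH-:4]`, what would a forecaster who sees only the structures expect of the barrier, of the two changing bond lengths and of the position of the transition state, and what does the calculation give?

The forecaster thought at once of an acyl group walking from carbon to oxygen. The drawn structures show just that. In `N#C[C:8](=O)[CH:4]=[O:9]` the carbon C8, which bears the cyano group and its own carbonyl oxygen, is bonded to the formyl carbon C4, and C4 is doubly bonded to O9. In `N#C[C:8](=O)[O+:9]=[CH-:4]` the bond C4-C8 breaks and the bond O9-C8 forms. C4 keeps its hydrogen and carries a formal negative charge, while O9 carries a formal positive charge. The three reacting atoms C4, C8 and O9 form a ring of three atoms at the transition state.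

The forecaster reasoned that the product is a carbene and that making it from a dicarbonyl compound should cost a great deal of energy. It reasoned that the groups on C8 would give the carbene carbon no help. It thought that a strong carbon-carbon bond would be traded for a weaker carbon-oxygen bond. From this the forecaster expected a transition state that would look like the product, with C8 expected close to O9 and far from C4. The barrier should then be the energy of reaction plus a further increment for the bridging arrangement, in the forecaster's view.

Now the geometry. The calculation starts from C4-C8 at 1.53 Å at the reactant end of the path. At the saddle point it gives 1.56 Å for O9-C8 and 1.85 Å for C4-C8 at the transition state, and the new bond ends as O9-C8 at 1.41 Å at the product end of the path. The path has a single stage.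

How far have the bonds changed at that point? A word on definitions comes beforehand: the charges are IAO charges and the bond orders are of Wiberg's kind, in the IAO basis, at B3LYP-D3(BJ)/def2-SVP. The calculation gives a bond order of 0.62 for O9-C8 at the transition state and a bond order of 0.43 for C4-C8, and the formyl carbon-oxygen bond shows a bond order of 1.62 for O9-C4. As a measure of progress, on average the two forming and breaking bonds stand at 60% of their change in bond order. The charge on the formyl carbon goes from 0.23 e on C4 at the reactant end of the path to 0.03 e on C4 at the transition state.

Next the energies, with their convention: unless something else is named, an energy here is an electronic energy at ωB97M-V/def2-TZVP on geometries from B3LYP-D3(BJ)/def2-SVP in the gas phase, and a barrier is counted from the minimum at the reactant end of the path. The calculation gives a barrier of 66.5 kcal/mol in electronic energy above the minimum at the reactant end of the path at ωB97M-V/def2-TZVP//B3LYP-D3(BJ)/def2-SVP in the gas phase. For the whole step it gives a reaction energy of 55.0 kcal/mol in electronic energy between the minima at the two ends of the path at ωB97M-V/def2-TZVP//B3LYP-D3(BJ)/def2-SVP in the gas phase.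

The verdicts follow, item by item. On the height of the climb, the blind forecast of 70.0 kcal/mol for the barrier in electronic energy above the minimum at the reactant end of the path at ωB97M-V/def2-TZVP//B3LYP-D3(BJ)/def2-SVP in the gas phase came out 3.5 kcal/mol too high. On the forming bond, the blind forecast of 1.75 Å for O9-C8 at the transition state came out 0.19 Å too long. On the breaking bond, the forecast of 1.95 Å for C4-C8 came out 0.10 Å too long, which counts as a hit. On the position along the path, the blind forecast that the transition state would be late holds: this is a late transition state.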